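On the left of `C/[C:1](=[N:9]/[CH:7]=[CH:4]\O)[CH2:5]C>>C[C-:1]=[N+:9]=[CH:7][CH:4](O)[CH2:5]C`, C1 carries a methyl group and an ethyl group, tied through its methylene carbon C5, while C4 at the other end of the chain carries a hydroxyl group and one hydrogen. In this step a carbon-carbon bond forms, a carbon-carbon bond breaks, a carbon-nitrogen single bond becomes a double bond and a carbon-carbon double bond becomes a single bond; the steps of its class, steps that start from one molecule, taken from a public data set and computed anew, all share this pattern of bonds between the same elements. For the class it counts which bonds change and which of them share an atom, nothing else in the molecule; no member has more than 9 non-hydrogen atoms. The reactant is one open-chain molecule, with no ring and no formal charge. Its backbone runs from C1 through N9 and C7 to C4: a carbon-nitrogen double bond at C1, a single bond from N9 to C7, and a carbon-carbon double bond from C7 to C4. N9 has no hydrogen on it, and C7 has one. Reactant and product are isomers, with the same atoms in a new connection. C5 is the atom that changes partners: C5-C1 breaks and C5-C4 forms. C4-C7 drops to a single bond, and C7-N9 rises to a double bond. What is new in the open-chain product is a saturated carbon at C4, bearing the hydroxyl group, the ethyl group and one hydrogen, next to a run of two double bonds that meet at N9. C1 now bears the methyl group and a formal negative charge, and N9 bears a formal positive charge. Measured from the minimum at the reactant end of the path, the two barriers share one level, B3LYP-D3(BJ)/def2-SVP, which also gave geometries and harmonic frequencies; the gas counts as ideal, 1 atm, 298.15 K; in this class one molecule passes through the saddle point. Three terms lead from the electronic barrier to the free energy of activation: zero-point energy, thermal enthalpy, and minus the temperature times the entropy, each as a change. This step's barrier: 88.4 kcal/mol in electronic energy, 84.8 kcal/mol in free energy; the correction is -3.6 kcal/mol. By itself the entropy term is -0.3 kcal/mol: on one molecule's way to the saddle point, translation and nearly all rotation stay as they were. 36 steps counted for the class: a median correction of -2.3 kcal/mol, four in five between -3.8 kcal/mol and -0.8 kcal/mol; this step's correction lies inside that range. With 2.3 kcal/mol taken off, the electronic barrier met the barrier in free energy within 1.5 kcal/mol in at least four of five counted steps; the same serves for a further step of the class. Applied here the rule yields 86.1 kcal/mol, the calculation 84.8 kcal/mol; that leaves 1.3 kcal/mol, which is inside the margin.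

How often such an estimate holds was counted on some computed cases of the class; for further cases it may hold less often.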